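The bonds that have to be made and broken are named by the atom labels of this reaction: `CC(C)(C)OC(=O)[C@@:3]1(C)[CH2:9][C:5](=O)[O:4]1>>CC(C)(C)OC(=O)[C:3](C)=[CH2:9].O=[C:5]=[O:4]`. As drawn, from left to right, this step is a loss of carbon dioxide from a beta-lactone ([2+2] cycloreversion to an alkene). The left side is a single molecule, a lactone built on a four-membered ring. Its ring runs from C3 through C9 and C5 to O4 and closes back on C3. The right side holds two molecules: tert-butyl methacrylate, which contains C3 and C9, and carbon dioxide, which contains C5 and O4. Two ring bonds are lost: C9-C5 breaks, and C3-O4 breaks. No bond forms between atoms that stand apart on the left side. What is new on the right side are two double bonds: C9-C3 rises to a double bond, and O4-C5 rises to a double bond. C3 carries a methyl group and the tert-butyl ester group, bears no hydrogen, and is a stereocentre on the left side; on the right side it is an alkene carbon, and that stereocentre is gone. C9 is a ring methylene on the left side and the methylene end of the alkene on the right side. C5 is the carbonyl carbon of the lactone, and in carbon dioxide it has two double bonds to oxygen, one to O4 and one to the former carbonyl oxygen. Both reaction energies are differences between the separate, relaxed molecules of the two sides, product side less reactant side; in this class one molecule becomes two; the geometries, the harmonic frequencies and the energies all come from one level, B3LYP-D3(BJ)/def2-SVP in the gas phase. This step has an electronic reaction energy of -10.7 kcal/mol; with zero-point energy it stands at -13.3 kcal/mol: a correction of -2.6 kcal/mol. Every vibration keeps some energy even at absolute zero, its zero-point energy; where one molecule splits, some of its vibrations turn into translation and rotation of the two parts, which takes from the product side's zero-point energy. For the 8,144 computed steps of whatever class in which one molecule becomes two, the largest with 24 non-hydrogen atoms, the median correction is -3.8 kcal/mol, four in five from -5.0 kcal/mol to -2.4 kcal/mol; a step of an unknown class can go by this: take 3.8 kcal/mol off its electronic reaction energy, give or take 1.4 kcal/mol. Counting this class alone, 172 steps give a median correction of -2.6 kcal/mol, four in five between -3.2 kcal/mol and -2.3 kcal/mol; this step lies inside that range. Knowing the class sharpens the estimate: take 2.6 kcal/mol off the electronic reaction energy of a further step to reach the one with zero-point energy, margin 0.6 kcal/mol (how far that range reaches from its median); such a margin covers the correction alone and says nothing of how accurate either reaction energy is. Here the rule by the count of molecules yields -14.5 kcal/mol and the calculation -13.3 kcal/mol: a gap of 1.2 kcal/mol, inside that rule's margin of 1.4 kcal/mol. With the class's median, -10.7 kcal/mol less 2.6 kcal/mol, the estimate for this step, -13.3 kcal/mol, meets the computed value to the tenth; the nearer estimate is the class's.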